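`Cl[c:5]1o[cH:9][cH:4][cH:7]1.CC(=O)/[CH:1]=[CH:3]/Cl`

Two bonds have to be made: C5-C3 forms and C9-C1 forms, and the drawn structures break none. The partners are the furan `Clc1ccco1`, whose labelled form `Cl[c:5]1o[cH:9][cH:4][cH:7]1` places a chlorine on C5, and the enone `CC(=O)/C=C/Cl`, labelled `CC(=O)/[CH:1]=[CH:3]/Cl`, in which C1 bears the acetyl group and C3 a chlorine. Within the furan, C5-C7 drops to a single bond and C4-C9 drops to a single bond, while C7-C4 rises to a double bond. In the enone, C3-C1 drops to a single bond. The product `CC(=O)[C@@H:1]1[C@H:9]2[CH:4]=[CH:7][C@:5](Cl)(O2)[C@H:3]1Cl` keeps the ring oxygen as a bridge between C5 and C9. At the saddle point the reacting atoms C5, C7, C4, C9, C1 and C3 form a ring of six atoms; the arrangement is exo, with the enone s-cis.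

The saddle point and the minima on both sides were optimised at B3LYP-D3(BJ)/def2-SVP; every other level is a single point on those geometries. How high is the barrier at the geometry's own level, and what does each of the other levels give for it? For all that comes next, energies are given in electronic energy at B3LYP-D3(BJ)/def2-SVP in the gas phase, unless something else is named, and a barrier is counted from the separated molecules. The optimisation level yields a barrier in electronic energy above the separated molecules at B3LYP-D3(BJ)/def2-SVP in the gas phase that comes to 16.4 kcal/mol. Beside it stands a reaction energy of -10.9 kcal/mol in electronic energy between the separate, relaxed molecules of the two sides at B3LYP-D3(BJ)/def2-SVP in the gas phase.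

What is the share of the dispersion term in this number? With the basis set kept and the term left out, the calculation on the same geometries has a barrier in electronic energy above the separated molecules at B3LYP/def2-SVP//B3LYP-D3(BJ)/def2-SVP in the gas phase that comes to 26.8 kcal/mol. In the calculation, at B3LYP-D3(BJ)/def2-SVP, in electronic energy, the D3(BJ) dispersion term lowers the barrier, counted from the separated molecules, by 10.4 kcal/mol. The same level without the term, in another basis set, comes next, with a barrier in electronic energy above the separated molecules at B3LYP/6-31G(d)//B3LYP-D3(BJ)/def2-SVP in the gas phase that comes to 26.1 kcal/mol. As a shift, set against B3LYP-D3(BJ)/def2-SVP, B3LYP/6-31G(d)//B3LYP-D3(BJ)/def2-SVP raises the barrier, counted from the separated molecules, by 9.7 kcal/mol, both in electronic energy in the gas phase.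

The next level by name carries the dispersion term again and has a barrier in electronic energy above the separated molecules at PBE0-D3(BJ)/def2-SVP//B3LYP-D3(BJ)/def2-SVP in the gas phase that comes to 13.2 kcal/mol. Here set against B3LYP-D3(BJ)/def2-SVP, PBE0-D3(BJ)/def2-SVP//B3LYP-D3(BJ)/def2-SVP lowers the barrier, counted from the separated molecules, by 3.2 kcal/mol, both in electronic energy in the gas phase. Its energy balance is a reaction energy of -19.2 kcal/mol in electronic energy between the separate, relaxed molecules of the two sides at PBE0-D3(BJ)/def2-SVP//B3LYP-D3(BJ)/def2-SVP in the gas phase.

Two levels remain. One of them has a barrier in electronic energy above the separated molecules at M06-2X/def2-TZVP//B3LYP-D3(BJ)/def2-SVP in the gas phase that comes to 20.7 kcal/mol. For this level, set against B3LYP-D3(BJ)/def2-SVP, M06-2X/def2-TZVP//B3LYP-D3(BJ)/def2-SVP raises the barrier, counted from the separated molecules, by 4.3 kcal/mol, both in electronic energy in the gas phase. What does the remaining level return for the barrier? On those geometries it has a barrier in electronic energy above the separated molecules at M06-2X/6-311+G(d,p)//B3LYP-D3(BJ)/def2-SVP in the gas phase that comes to 16.8 kcal/mol. Finally, set against B3LYP-D3(BJ)/def2-SVP, M06-2X/6-311+G(d,p)//B3LYP-D3(BJ)/def2-SVP moves the barrier, counted from the separated molecules, by 0.4 kcal/mol, which counts as about the same, both in electronic energy in the gas phase.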